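`CC(C)(c1ccc(Cl)cc1)[S@H+:7][SiH2-:2]`

A tertiary alkyl group, its central carbon bearing two methyl groups and a para-chlorophenyl ring, sits on sulfur S7, and the hydrogen H7 sits on the same sulfur. The neighbouring silicon Si2 bears two hydrogens of its own. The step as drawn is `CC(C)(c1ccc(Cl)cc1)[S@H+:7][SiH2-:2]>>CC(C)(c1ccc(Cl)cc1)[S:7][SiH3:2]`, with `CC(C)([SH+][SiH2-])c1ccc(Cl)cc1` on the left and `CC(C)(S[SiH3])c1ccc(Cl)cc1` on the right.

The step drawn here, read from left to right, is a shift of a hydrogen from sulfur to silicon in the Lewis adduct of a silylene with a single thiol molecule, the second half of the insertion into the S-H bond, computed in the gas phase.

Each side of the arrow holds one molecule, and both molecules are made of the same atoms. The left-hand molecule carries two formal charges on neighbouring atoms, plus on S7 and minus on Si2. S7 has three bonds there, one each to the tertiary carbon, to Si2 and to H7. Si2 also has three bonds there, one to S7 and two to its hydrogens. The right-hand molecule is neutral as drawn, with neither formal charge left. Its S7 has two bonds and its Si2 has four, and H7 is now the third hydrogen on silicon. The new bond on the product side is Si2-H7. The bond that is gone is S7-H7. H7 was the one hydrogen on sulfur, and the right-hand sulfur has none.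

For both reaction energies the reactant side's energy is taken off the product side's: a difference between the reactant and the product, each at its lowest located minimum; the geometries, the harmonic frequencies and the energies all come from one level, B3LYP-D3(BJ)/def2-SVP in the gas phase; throughout this class one molecule becomes another. The correction of this step is +0.9 kcal/mol: its reaction energy is -42.7 kcal/mol in electronic energy and -41.8 kcal/mol with zero-point energy. The correction is a change in zero-point energy, the energy that every vibration keeps even at absolute zero: as many molecules leave as entered, and what changes is how stiff the vibrations are. Over 17,607 computed steps of every class in which one molecule becomes another (up to 26 non-hydrogen atoms), the middle one of the corrections is 0.0 kcal/mol; four in five stay between -0.9 kcal/mol and +1.9 kcal/mol; a step of an unknown class can go by the rule by the count of molecules: its electronic reaction energy alone, with a margin of 1.9 kcal/mol. Narrowed to this class (141 counted steps) the median correction is +0.8 kcal/mol and four in five fall between +0.7 kcal/mol and +1.0 kcal/mol; this step lies inside that range. With the class known, add 0.8 kcal/mol to a further step's electronic reaction energy to get the one with zero-point energy, with a margin of 0.2 kcal/mol, that range's farthest reach from its median, which covers at least four in five of the counted steps; such a margin covers the correction alone and says nothing of how accurate either reaction energy is. Worked on this step, the rule by the count of molecules keeps -42.7 kcal/mol; the calculation has -41.8 kcal/mol; the two lie 0.9 kcal/mol apart, inside the count's margin of 1.9 kcal/mol. The class's rule on this step: -42.7 kcal/mol plus 0.8 kcal/mol gives -41.9 kcal/mol, which lies 0.1 kcal/mol from the computed -41.8 kcal/mol, inside the class's margin of 0.2 kcal/mol; the nearer estimate is the class's.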